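Look at what is drawn: `C=C[N:3]=[N+:8]=[N-:9].CC(=O)OC[C:2]#[C:7]C>>C=C[n:3]1[n:8][n:9][c:2](COC(C)=O)[c:7]1C`. On the left, N3 of the azide carries a vinyl group, N8 stands in the middle, and N9 is the free end. In the alkyne, C7 carries a methyl group, while C2 carries a methylene that leads on to the ester group. So both ends of the triple bond bear a substituent. Which bonds must form? Two: N3-C7 and N9-C2. The product on the right has a ring of five members, three nitrogens and two carbons, with the vinyl group still on one nitrogen. The step drawn here, read from left to right, is a 1,3-dipolar cycloaddition of an azide to an alkyne.

What would you expect from these structures alone? The forecaster reasoned that the methylene would insulate the ester group from the triple bond, so the alkyne should behave as an unactivated one. It thought that the vinyl group would stabilise the azide and so raise the climb somewhat. The forecaster concluded that the two alkyne substituents and the conjugated azide should put this barrier a little above that of a terminal alkyne. The forecaster expected a negative reaction energy from turning the triple bond and the azide into the ring.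

So how high is the barrier? Fix the convention now: unless something else is named, an energy here is an electronic energy at ωB97M-V/def2-TZVP on geometries from B3LYP-D3(BJ)/def2-SVP in the gas phase and a barrier is counted from the separated molecules. The calculation finds a barrier that comes to 19.6 kcal/mol in electronic energy above the separated molecules at ωB97M-V/def2-TZVP//B3LYP-D3(BJ)/def2-SVP in the gas phase. The blind forecast of 26.5 kcal/mol for the barrier in electronic energy above the separated molecules at ωB97M-V/def2-TZVP//B3LYP-D3(BJ)/def2-SVP in the gas phase proved 6.9 kcal/mol too high.

Can you count from somewhere else? Yes: move the zero, and the same saddle point shows a barrier that comes to 24.2 kcal/mol in electronic energy above the complex of the two partners at ωB97M-V/def2-TZVP//B3LYP-D3(BJ)/def2-SVP in the gas phase. How far apart do the two zeros lie? Counted from the complex of the two partners the barrier in electronic energy at B3LYP-D3(BJ)/def2-SVP in the gas phase is 5.9 kcal/mol higher than counted from the separated molecules. One caution: in a basis of this size each partner borrows the other's basis functions once the two are close, which lowers the complex and the transition state by a few kcal/mol against the separated molecules (basis-set superposition).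

Now hold the structures still and change the method. Keeping the structures of the saddle point and of the minima on both sides as B3LYP-D3(BJ)/def2-SVP gave them, the barrier in electronic energy above the separated molecules in the gas phase is 13.5 kcal/mol at B3LYP-D3(BJ)/def2-SVP, 18.5 kcal/mol at B3LYP/6-31G(d), 19.8 kcal/mol at M06-2X/6-311+G(d,p), 18.1 kcal/mol at M06-2X/6-31G(d) and 19.6 kcal/mol at ωB97M-V/def2-TZVP. Read one of these against the method of the geometry: from B3LYP-D3(BJ)/def2-SVP to B3LYP/6-31G(d)//B3LYP-D3(BJ)/def2-SVP the barrier, counted from the separated molecules, rises by 5.0 kcal/mol; both barriers are in electronic energy in the gas phase. A second comparison runs the same way: from B3LYP-D3(BJ)/def2-SVP to M06-2X/6-31G(d)//B3LYP-D3(BJ)/def2-SVP the barrier, counted from the separated molecules, rises by 4.6 kcal/mol; both barriers are in electronic energy in the gas phase. The third one reads: from B3LYP-D3(BJ)/def2-SVP to M06-2X/6-311+G(d,p)//B3LYP-D3(BJ)/def2-SVP the barrier, counted from the separated molecules, rises by 6.3 kcal/mol; both barriers are in electronic energy in the gas phase.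

What happens if you surround the molecules with a continuum? At B3LYP-D3(BJ)/def2-SVP, in electronic energy, a conductor-like polarizable continuum model of acetonitrile in place of the gas phase raises the barrier, counted from the separated molecules, by 1.6 kcal/mol. Take the second acetonitrile model: at B3LYP-D3(BJ)/def2-SVP, in electronic energy, the SMD (solvation model based on density) continuum model of acetonitrile in place of the gas phase moves the barrier, counted from the separated molecules, by 0.7 kcal/mol: the two values count as about the same. Toluene comes next: at B3LYP-D3(BJ)/def2-SVP, in electronic energy, a conductor-like polarizable continuum model of toluene in place of the gas phase moves the barrier, counted from the separated molecules, by 0.9 kcal/mol: the two values count as about the same. The last model completes the set: at B3LYP-D3(BJ)/def2-SVP, in electronic energy, the SMD (solvation model based on density) continuum model of toluene in place of the gas phase moves the barrier, counted from the separated molecules, by 0.0 kcal/mol: the two values count as about the same.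

Where does the step lead? The path closes with a -67.0 kcal/mol reaction energy in electronic energy between the minima at the two ends of the path at ωB97M-V/def2-TZVP//B3LYP-D3(BJ)/def2-SVP in the gas phase. The method of the geometry arrives at a -65.7 kcal/mol reaction energy in electronic energy between the minima at the two ends of the path at B3LYP-D3(BJ)/def2-SVP in the gas phase. Relaxed partners yield a -74.6 kcal/mol reaction energy in electronic energy between the separate, relaxed molecules of the two sides at ωB97M-V/def2-TZVP//B3LYP-D3(BJ)/def2-SVP in the gas phase. The blind forecast of -56.0 kcal/mol for the reaction energy in electronic energy between the separate, relaxed molecules of the two sides at ωB97M-V/def2-TZVP//B3LYP-D3(BJ)/def2-SVP in the gas phase proved 18.6 kcal/mol too high.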